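The question: for `c1c(O)cccc1/[CH:9]=[CH:5]/C(c1ccccn1)=O.[CH:2]1[CH:7]=[CH:6]C[CH:4]=1>>c1cc([C@H:9]2[C@@H:4]3[CH:2]=[CH:7][C@@H:6](C3)[C@@H:5]2C(c2ncccc2)=O)cc(O)c1`, how high does the barrier lie, and how long are C9-C4 and C5-C6 at the saddle point?

The substrate has a double bond between C5 and C9. C5 carries the ketone, whose carbonyl carbon bears a pyridine ring, and C9 carries a benzene ring with a hydroxy group. The cyclopentadiene has double bonds C4-C2 and C7-C6, joined through C2-C7, and a methylene group closes its ring between C4 and C6. In the product, C9-C4 and C5-C6 are new bonds. C5-C9 drops to a single bond, as do C4-C2 and C7-C6, and C2-C7 rises to a double bond. As drawn, the step is a Diels-Alder reaction.

The forecaster was shown the drawings, the changing bonds, the method and the questions, but no number. The forecaster reasoned that the ketone alone would polarise the alkene in the absence of a catalyst. The forecaster thought that the pyridine ring would make the ketone somewhat more withdrawing than an ordinary aryl ketone. The forecaster judged that the alkene should be less reactive than a simple vinyl ketone, since the ring on C9 would lose part of its conjugation on reaction. The forecaster reasoned that contacts binding the two partners would be lost in part at the transition state, and that this would raise the barrier.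

The two new bonds should differ in length at the saddle point. The forecaster argued that C9 should carry the largest acceptor coefficient as the beta carbon of the enone, so that C4 should bond there first. The forecaster expected the aryl group on C9 to temper this, so that the difference should be moderate. C5-C6 should then be the longer of the two.

Now the calculation. Both geometries and energies are those of OrbMol v2 (a neural network potential). The potential imitates ωB97M-V/def2-TZVPD. Geometries and energies both include a correction from a small network trained on related steps at the potential's target DFT level. Numbers mean gas-phase electronic energy, measured from the complex of both partners.

For this step the calculation arrives at a barrier that comes to 18.5 kcal/mol. The blind forecast of 19.0 kcal/mol for the barrier lay 0.5 kcal/mol too high. The barrier starts from one arrangement and conformer of the partners, and a lower one is not ruled out.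

This step carries an energy of reaction of -18.9 kcal/mol between the two end minima. The two new bonds show C9-C4 measuring 1.57 Å at the path's product end and C5-C6 at 1.57 Å at the path's end.

Wiberg bond orders and charges stem from GFN2-xTB. Next comes the transition state itself. The two bonds that form show a C9-C4 bond order of 0.38 at the transition state and a C5-C6 bond order of 0.26. The alkene bond has a C5-C9 bond order of 1.40. Around the ring of the cyclopentadiene stand a C4-C2 bond order of 1.42, a C2-C7 bond order of 1.41 and a C7-C6 bond order of 1.47.

The optimised geometry has C9-C4 at 2.11 Å in the transition state. The guess of 2.14 Å for C9-C4 turned out 0.03 Å too long. The other new bond shows C5-C6 of length 2.29 Å in the transition state. The guess of 2.36 Å for C5-C6 lay 0.07 Å too long. The carbonyl group on the alkene lies under the diene (endo), and the other approach is not told here.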